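I start with what the forecaster could see. It had the structures, the bonds that change, the level and the medium. It had no number from the calculation. I write the step down as it was drawn: `COC(=O)C[CH2:5][S:4][S@:7](C(C)(C)C)=[O:6]>>COC(=O)C[CH:5]=[S:4].CC(C)(C)[S:7][OH:6]`.

I read the atoms off the left side. C5 carries H5 and the methylene that leads to the ester group. C5 is bonded to S4, and S4 is bonded to S7. S7 carries O6 and the tert-butyl group. The step drawn here, read from left to right, is a syn elimination of a thiosulfinate over five centres, giving a thiocarbonyl compound and a sulfenic acid.

Now the bonds, one at a time. H5-C5 breaks and H5-O6 forms. S4-S7 breaks as well. C5-S4 rises to a double bond. S7-O6 drops to a single bond. The reacting atoms form a ring of five atoms at the transition state. That is my map, and I commit to it.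

Next comes the forecaster's reasoning. The forecaster reasoned that O6 would reach back around that ring to take H5. It expected the electrons to flow around the ring with no charge separation. It thought the weak sulfur-sulfur bond should ease the climb. It also expected the thiocarbonyl product to be less stabilised than an alkene would be. It reasoned that this should push the barrier up somewhat. It guessed one number for the barrier. H5 should stand roughly midway between C5 and O6, and it guessed a length for H5-O6. S4-S7 should be stretched well past its normal length, and it guessed a length for that bond too. The forecaster pictured a transition state balanced between reactant and product, and it called that central.

I turn to the calculation and take the geometry before any energy. The sulfur-sulfur bond comes up now. The optimised reactant has S4-S7 at 2.24 Å at the reactant end of the path. The saddle point has S4-S7 at 2.58 Å at the transition state. The forecast of 2.70 Å for S4-S7 turned out 0.12 Å too long, which counts as a hit.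

The migrating hydrogen is my next stop. The optimised reactant has H5-C5 at 1.10 Å at the reactant end of the path. The saddle point has H5-C5 at 1.39 Å at the transition state. I look at the oxygen side of that hydrogen as well. The far end of the path has H5-O6 at 0.98 Å at the product end of the path. The saddle point has H5-O6 at 1.21 Å at the transition state. The forecast of 1.30 Å for H5-O6 turned out 0.09 Å too long, which counts as a hit. One angle completes the geometry: the saddle point has an angle H5-C5-S4-S7 of 4° at the transition state.

Now I need energies, so I fix the ground rules. What follows is electronic energy at ωB97M-V/def2-TZVP on geometries from B3LYP-D3(BJ)/def2-SVP in the gas phase, with each barrier counted from the minimum at the reactant end of the path, wherever nothing else is named. Does the medium move the climb? Going from the gas phase to the SMD (solvation model based on density) continuum model of acetonitrile at B3LYP-D3(BJ)/def2-SVP, in electronic energy, moves the barrier, counted from the reactant at its lowest located minimum, by 0.1 kcal/mol: the two values count as about the same. Going from the gas phase to the SMD (solvation model based on density) continuum model of toluene at B3LYP-D3(BJ)/def2-SVP, in electronic energy, moves the barrier, counted from the reactant at its lowest located minimum, by 0.4 kcal/mol: the two values count as about the same. Now I compare the levels. On the geometries optimised at B3LYP-D3(BJ)/def2-SVP, the saddle point's and those of the minima on both sides, the barrier in electronic energy above the minimum at the reactant end of the path in the gas phase comes to 17.3 kcal/mol at B3LYP-D3(BJ)/def2-SVP, 20.0 kcal/mol at B3LYP/6-31G(d), 24.2 kcal/mol at B3LYP-D3(BJ)/def2-TZVP, 27.0 kcal/mol at ωB97X-D/def2-TZVP and 27.6 kcal/mol at ωB97M-V/def2-TZVP. The blind forecast of 30.0 kcal/mol for the barrier in electronic energy above the minimum at the reactant end of the path at ωB97M-V/def2-TZVP//B3LYP-D3(BJ)/def2-SVP in the gas phase turned out 2.4 kcal/mol too high. For the whole step I write down a reaction energy that comes to 17.2 kcal/mol in electronic energy between the minima at the two ends of the path at ωB97M-V/def2-TZVP//B3LYP-D3(BJ)/def2-SVP in the gas phase.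

What remains is the electronic picture of the saddle point. The bond orders are of Wiberg's kind, in the IAO basis and the charges are IAO charges, at B3LYP-D3(BJ)/def2-SVP. The oxygen end of the hydrogen transfer shows a bond order of 0.47 for H5-O6 at the transition state, and the carbon end shows a bond order of 0.41 for H5-C5. Along the path H5-C5 and H5-O6 change together. The bond order of H5-C5 at the transition state, 0.41, and that of S4-S7, 0.43, are about the same. The two bonds that I mapped as changing in order show a bond order of 1.36 for C5-S4 at the transition state and a bond order of 1.09 for S7-O6.

I check the sulfinyl atoms next. The starting structure has S7 with a charge of 0.91 e at the reactant end of the path, and the saddle point has S7 with a charge of 0.63 e at the transition state. The starting structure has O6 with a charge of -0.81 e at the reactant end of the path, and the saddle point has O6 with a charge of -0.65 e at the transition state.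

One last question: where on the path does this saddle point stand? The path has a single stage. H5-O6 stands at 56% of its change in bond order at the transition state. H5-C5 stands at 57% of its change in bond order. S4-S7 stands at 48% of its change in bond order. H5-C5 and H5-O6 are about equally far along at the transition state. On average the three forming and breaking bonds stand at 54% of their change in bond order at the transition state. The blind forecast that the transition state would be central holds: the transition state is central.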